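`C[Si](C)(C)[N:9]=[N+:8]=[N-:1].C/[CH:2]=[CH:4]/C#N>>C[Si](C)(C)[N:9]1[N:8]=[N:1][C@H:4](C#N)[C@H:2]1C`

`C[Si](C)(C)[N:9]=[N+:8]=[N-:1].C/[CH:2]=[CH:4]/C>>C[Si](C)(C)[N:9]1[N:8]=[N:1][C@H:4](C)[C@H:2]1C`

One class holds both reactions shown: taken from left to right as drawn, either one is a 1,3-dipolar cycloaddition of an azide to an alkene.

Both the cyano member and the methyl member start from the same azide, trimethylsilyl azide, in which N9 carries the silicon atom and is linked through N8 to the terminal N1; N8 bears the positive formal charge and N1 the negative one. The other molecule on the left-hand side of each reaction is an alkene with its double bond between C2 and C4, and C2 carries a methyl group. The right-hand side of each reaction is one molecule with no formal charges, built around a ring of five atoms: N9, N8, N1, C4 and C2. Two bonds are new on that side in both members: N9-C2 and N1-C4. As drawn, no bond is gone outright. C2-C4 drops to a single bond, and N9-N8 drops to a single bond. The one group that differs stands on C4, an atom whose bonds change. In the cyano member, a cyano group sits on the alkene carbon C4 on the left-hand side and on the ring carbon C4, now bonded to N1, on the right-hand side. In the methyl member, a methyl group occupies that place on both sides.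

The same structures, those optimised in the gas phase, are used in both media; a difference of 1.0 kcal/mol or less is too close to call; above that, the lower reaction energy is the more negative or less positive one; only the medium changes; the reaction energies stay electronic and at B3LYP-D3(BJ)/def2-SVP; a reaction energy is, for both members, the difference between the separate, relaxed molecules of the two sides, left-hand side subtracted from right-hand side. In the gas phase, -15.4 kcal/mol is computed as the reaction energy of the cyano member, -22.1 kcal/mol as that of the methyl member: the methyl member is lower in reaction energy by 6.7 kcal/mol. The reaction energies in a conductor-like polarizable continuum model of acetonitrile are -16.0 kcal/mol (the cyano member) and -23.8 kcal/mol (the methyl member); the methyl member's reaction energy is the lower of the two, by 7.8 kcal/mol. The methyl member's reaction energy less the cyano member's equals the energy of an exchange on paper, in which the methyl member's reaction runs forwards and the cyano member's backwards. Putting the conductor-like model of acetonitrile in place of the gas phase shifts the cyano member's reaction energy by -0.6 kcal/mol and the methyl member's by -1.7 kcal/mol; that takes the difference from -6.7 kcal/mol to -7.8 kcal/mol: a change of 1.1 kcal/mol. Within the class (837 counted pairs from 758 reactions), by size, reaction energies shift by 1.0 kcal/mol in the median and differences change by 0.5 kcal/mol; eight in ten differences change by no more than 1.3 kcal/mol; of 574 pairs with a lower member in the gas phase, that member is still the lower in the conductor-like model of acetonitrile in 505, the other one in 8, and the call is too close in 61; this pair is one of the pairs counted for the class. For one more pair from the class, the difference in the conductor-like model of acetonitrile can be put equal to the one in the gas phase, a rule that is off by 1.3 kcal/mol or less eight times out of ten; in 505 of the 574 ranked pairs the lower member stays the same; a difference changes by 0.5 kcal/mol in the median, a reaction energy on its own shifts by 1.0 kcal/mol: at least twice as much; what is measured is the change of medium, not the error of the continuum model. This pair: a change of 1.1 kcal/mol in the difference, within the 1.3 kcal/mol that covers eight pairs in ten; and the methyl member keeps the lower reaction energy from the gas phase to the conductor-like model of acetonitrile.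

How often such an estimate holds was counted on some computed cases of the class; for further cases it may hold less often.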